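`[CH3:6][c:3]1c2c(C(C)(C)C[C@]2(C(N)=O)C)[c:7]([n:8]1-[c:2]1[c:10](ccc[cH:1]1)[Cl:5])[CH3:4]`

Begin with the groups beside the bond N8-C2 in this molecule: `[CH3:6][c:3]1c2c(C(C)(C)C[C@]2(C(N)=O)C)[c:7]([n:8]1-[c:2]1[c:10](ccc[cH:1]1)[Cl:5])[CH3:4]`. Next to the axis, C10 bears a chlorine, C1 bears a hydrogen, C7 bears a methyl group and C3 bears a methyl group. N8 belongs to a five-membered aromatic ring, and C2 belongs to a benzene ring. The step is the passage of two linked aromatic rings through a common plane. The amide group sits on the outer five-membered ring, behind C3. A neural network potential named OrbMol v2 produced structures and energies. The forecaster worked from the drawing and the motion alone.

The forecaster reasoned that the crowded positions around the axis would hold the rings almost perpendicular at the start, with conjugation across N8-C2 too weak to pull them toward flatness. It allowed a slight tilt away from the exact perpendicular, as the benzene ring carried chlorine on one side only and the methyl environments differed a little. It took the methyl on C3 pressing against the chlorine on C10 as the contact that set the barrier, while the methyl on C7 met only the hydrogen on C1. It judged that the outward splay of substituents on a five-membered ring would ease this clash compared with a six-membered biaryl, keeping the barrier moderate rather than enormous. It also noted that the gem-dimethyl carbon behind C7 and the quaternary amide-bearing carbon behind C3 stopped the methyls from bending away freely, which added to the cost. Relief, it supposed, would come from bending the C2-N8 bond out of plane, widening angles and twisting the methyls, and it gave the remote amide little role.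

Now turn to the calculated path. At the transition state C7 faces C1 and C3 faces C10. The passage with C7 facing C10 was not computed. The numbers below belong to the computed passage alone. The twist about N8-C2 reads 14° at the saddle, against about 85° before the turn and about 85° after the turn. The torsion C7-N8-C2-C10 measures -174° at the saddle point. The forecast can now be marked on its geometry. On the twist at the start the forecaster gave 86°, which is about 1° too wide.

Next, inspect each edge of the saddle point. On the edge where C7 faces C1, the closest contact at the transition state is H4···H1 at 1.92 Å. On the edge where C3 faces C10, the closest contact at the transition state is H6···Cl5 at 2.57 Å. Then follow the axis and the angle beside it. N8-C2 runs from 1.42 Å before the turn to 1.43 Å in the transition structure and to 1.42 Å after the turn. The angle C7-N8-C2 moves from 125° before the turn to 120° in the transition structure and to 124° after the turn. The potential stands in for ωB97M-V in def2-TZVPD.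

What is the barrier? Counting starts at the starting minimum, in gas-phase electronic energy. The computation returns a climb of 35.9 kcal/mol to the saddle point. The path started from one initial conformer. The forecast can then be marked on its energy. On the barrier the forecaster gave 23.0 kcal/mol, which is 12.9 kcal/mol too low. The end minus the start is 0.7 kcal/mol, too little to call one the lower.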